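Look at the groups around the reacting atoms in the reaction as drawn: `CC(C)[C:3](=[O:2])[CH2:8][Si:6](C)(C)C>>CC(C)[C:3]([O:2][Si:6](C)(C)C)=[CH2:8]`. As drawn, from left to right, this step is a 1,3-shift of a silyl group from carbon to oxygen.

What do you have on the left? A ketone. C3 is the carbonyl carbon, doubly bonded to O2, and its two other bonds go to an isopropyl group and to the methylene carbon C8. What does C8 carry? Two hydrogens, its bond to C3 and its bond to Si6. The silicon atom bears three methyl groups, and C8 is its fourth substituent. O2 is bonded to C3 alone. Now follow the chain from silicon to oxygen: Si6, C8, C3, O2, four atoms in a row, joined by three bonds. Those four atoms hold every change in this step. The isopropyl group, the three methyl groups and the two hydrogens on C8 stay as they are drawn.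

Which bonds change, then? Read across the arrow. Si6-O2 is a new bond, and Si6-C8 is lost: one bond forms and one breaks. Along the chain, C8-C3 rises to a double bond and C3-O2 drops to a single bond. What stands on the right is a silyl enol ether: O2 now bears both C3 and Si6, C8 is a methylene end, and C3 bears O2, the isopropyl group and the double bond to C8.

In this class one molecule passes through the saddle point; level, geometries and harmonic frequencies: B3LYP-D3(BJ)/def2-SVP, gas phase; both barriers count from the reactant at its lowest located minimum. Vibrations keep half a quantum each even at absolute zero: the zero-point energy; its change on the way to the saddle point goes into the barrier. This reaction's barrier: 34.9 kcal/mol in electronic energy, 34.0 kcal/mol with zero-point energy; the correction is -0.9 kcal/mol. In the 135 reactions counted for this class the median correction is -1.0 kcal/mol, four in five from -1.2 kcal/mol to -0.8 kcal/mol. What to try on a further reaction of the class: take off 1.0 kcal/mol, allow a margin of 0.2 kcal/mol; at least four cases in five stayed inside that. Here: 34.9 kcal/mol less 1.0 kcal/mol leaves 33.9 kcal/mol, against 34.0 kcal/mol computed: 0.1 kcal/mol apart, inside the margin.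

How often such an estimate holds was counted on some computed cases of the class; for further cases it may hold less often.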